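Start with the reacting atoms in `CSC1=[CH:3][C@@H:4]2[N:1]=[N:2][C@@:8]1(C)[N:9]=[N:10]2>>CSc1[c:8](C)[n:2][n:1][cH:4][cH:3]1.[N:10]#[N:9]`: C8 carries a methyl group, C4 carries a hydrogen, and the ring carbon beside C8 carries the methylthio group. C3, bonded to C4, is the other end of that carbon's double bond and has a hydrogen of its own.

The step drawn here, read from left to right, is a retro-Diels-Alder loss of dinitrogen from the bicyclic adduct of an azine and an alkyne.

Left side, `CSC1=[CH:3][C@H:4]2[N:10]=[N:9][C@:8]1(C)[N:2]=[N:1]2`: one molecule, a bicycle with C4 and C8 as its bridgeheads. Three two-atom bridges join them: N1-N2, N9-N10, and the carbon-carbon double bond with the methylthio group on it.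

Right side, two molecules. `CSc1ccnnc1C` is a pyridazine, a single six-membered ring with two adjacent nitrogens. `[N:10]#[N:9]` is dinitrogen, and its atoms are N9 and N10.

Two bonds break: C8-N9 and N10-C4. That takes one whole bridge out of the bicycle, and N9-N10 rises to a triple bond. No pair of atoms that was apart on the left is bonded on the right. C8-N2, C4-N1 and C4-C3, drawn single on the left, gain double-bond character in the pyridazine ring. N1-N2, drawn double on the left, gives up double-bond character there.

In this class one molecule becomes two; the two reaction energies told here are taken between the separate, relaxed molecules of the two sides, as the product side's energy less the reactant side's; the geometries, the harmonic frequencies and the energies all come from one level, B3LYP-D3(BJ)/def2-SVP in the gas phase. A correction of -2.3 kcal/mol leads from this step's reaction energy of -60.3 kcal/mol in electronic energy to -62.6 kcal/mol with zero-point energy. The correction is a change in zero-point energy, the energy that every vibration keeps even at absolute zero: where one molecule splits, some of its vibrations turn into translation and rotation of the two parts, which takes from the product side's zero-point energy. Whatever the class, over 8,900 computed steps in which one molecule becomes two, the largest with 27 non-hydrogen atoms, the corrections have their median at -3.7 kcal/mol; -5.0 kcal/mol to -2.4 kcal/mol holds four in five; where no class is known, the rule by the count of molecules serves: take 3.7 kcal/mol off the electronic reaction energy and keep a margin of 1.3 kcal/mol. The 54 steps counted for this class have their median correction at -2.4 kcal/mol, and four in five of the corrections lie between -2.5 kcal/mol and -2.2 kcal/mol; this step lies inside that range. The class's own rule puts the reaction energy with zero-point energy of a further step of the class at its electronic reaction energy less 2.4 kcal/mol, margin 0.2 kcal/mol, that range's farthest reach from its median, which covers at least four in five of the counted steps; it is the correction's spread that the margin measures: how accurate the reaction energy is at this level is another matter. Worked on this step, the rule by the count of molecules gives -64.0 kcal/mol; the calculation has -62.6 kcal/mol; the two lie 1.4 kcal/mol apart, outside the count's margin of 1.3 kcal/mol. The class's rule, worked likewise: -60.3 kcal/mol less 2.4 kcal/mol gives -62.7 kcal/mol, and that lies 0.1 kcal/mol from the computed -62.6 kcal/mol, inside the class's margin of 0.2 kcal/mol; the nearer estimate is the class's.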